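I begin with what the forecaster could see. It saw the two structures, the bonds that change, the level and the medium. It saw no number from the calculation. I start from the same place, with the drawing. Here is the step: `[cH:3]1[cH:1][n:7][n:4][cH:8][n:2]1.C=CC(=O)[CH:6]=[CH2:5]>>C=CC(=O)[C@H:6]1[C@@H:8]2[N:4]=[N:7][C@@H:1]([CH:3]=[N:2]2)[CH2:5]1`. As drawn, from left to right, this step is a Diels-Alder reaction of an azine with an alkene. Partner A is `[cH:3]1[cH:1][n:7][n:4][cH:8][n:2]1`, which bears C1, N2, C3, N4, N7 and C8, and partner B is `C=CC(=O)[CH:6]=[CH2:5]`, which bears C5 and C6.

I read the drawing before anything else. The ring of partner A has six atoms, and three of them are nitrogen. C1 and C8 are the ring carbons that take the new bonds. N7 and N4 are the adjacent nitrogens between them. C8 has N4 and N2 as neighbours. C1 has N7 and C3 as neighbours. Partner B has two vinyl groups on one carbonyl carbon, and only one of them reacts. C5 is the methylene end of that vinyl group. C6 is the carbon joined to the carbonyl. C1-C5 and C8-C6 are the two new bonds. That fixes the atoms, and I move on.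

Now I set out the forecaster's case, before any number. The forecaster argued that the ring nitrogens would drain the ring carbons. It reasoned that the carbonyl group would leave partner B short of electrons too. The forecaster concluded that neither partner would have a strongly raised occupied orbital to give from. It expected the ring to pay for its lost delocalisation as well. The barrier from the complex should carry both costs.

The lengths came from a second line of thought. The forecaster judged C8 the most electrophilic ring carbon. It reasoned that the acyl group would deactivate C6 and hold it back. C8-C6 should therefore lag. The unsubstituted end C5 should find C1 with less trouble. The forecaster expected C1-C5 to be clearly the shorter of the two. It pictured a transition state that should be central along the path.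

Now the calculation. The path has a single stage. Its saddle point has a single imaginary frequency of 502i cm-1.

I take the bond at the methylene end. The optimised geometry has C1-C5 measuring 2.03 Å at the transition state. The forecast of 2.15 Å for C1-C5 came out 0.12 Å too long, which counts as a hit.

I turn to the bond at the carbonyl end. Here the geometry has C8-C6 measuring 2.23 Å. The forecast of 2.45 Å for C8-C6 came out 0.22 Å too long. I set the two side by side. C8-C6 at the transition state, 2.23 Å, is longer than C1-C5, 2.03 Å. For scale, the new bonds settle at C1-C5 measuring 1.56 Å at the product end of the path and C8-C6 measuring 1.57 Å.

Lengths are one measure, and I want a second. Charges are IAO charges and bond orders are Wiberg bond orders in the IAO basis, at B3LYP-D3(BJ)/def2-SVP. For the new bonds I read C1-C5 with a bond order of 0.46 at the transition state and C8-C6 with a bond order of 0.33. Inside the ring I read N7-N4 with a bond order of 1.65 and C3-N2 with a bond order of 1.62. The reacting vinyl group has C5-C6 with a bond order of 1.42.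

How far have the new bonds come? C1-C5 stands at 48% of its change in bond order, and C8-C6 stands at 36% of its change in bond order. The two forming bonds have made 42% of their change in bond order on average. The blind forecast that the transition state would be central holds: the transition state is central.

I check the charge between the partners. Partner A has taken up 0.03 e of charge at the transition state, and partner B has given up 0.03 e of charge at the transition state.

Energies are all that remain. Energies are given in electronic energy with zero-point energy at ωB97M-V/def2-TZVP//B3LYP-D3(BJ)/def2-SVP in the gas phase, unless something else is named, and a barrier is counted from the complex of the two partners. I look at the frontier orbitals to begin with. The gap from the HOMO of partner B to the LUMO of partner A at B3LYP-D3(BJ)/def2-SVP, 4.7 eV, is larger than the gap from the HOMO of partner A to the LUMO of partner B at B3LYP-D3(BJ)/def2-SVP, 4.3 eV.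

Then I split the climb into its parts. The ring's share is an electronic distortion energy of partner A of 22.9 kcal/mol at B3LYP-D3(BJ)/def2-SVP in the gas phase. The share of the vinyl ketone is an electronic distortion energy of partner B of 9.9 kcal/mol at B3LYP-D3(BJ)/def2-SVP in the gas phase. Against these stands an electronic interaction energy of -20.1 kcal/mol between the two distorted partners at the transition state at B3LYP-D3(BJ)/def2-SVP in the gas phase.

The step as a whole comes out at a -10.6 kcal/mol reaction energy in electronic energy with zero-point energy between the minima at the two ends of the path at ωB97M-V/def2-TZVP//B3LYP-D3(BJ)/def2-SVP in the gas phase.

One question is left: how high is the barrier across the methods? On the geometries optimised at B3LYP-D3(BJ)/def2-SVP, the saddle point's and those of the minima on both sides, the barrier in electronic energy with zero-point energy above the complex of the two partners in the gas phase comes to 20.7 kcal/mol at B3LYP-D3(BJ)/def2-SVP, 21.0 kcal/mol at M06-2X/6-311+G(d,p), 19.8 kcal/mol at M06-2X/6-31G(d), 24.0 kcal/mol at ωB97X-D/6-311+G(d,p) and 22.7 kcal/mol at ωB97M-V/def2-TZVP. The blind forecast of 26.0 kcal/mol for the barrier in electronic energy with zero-point energy above the complex of the two partners at ωB97M-V/def2-TZVP//B3LYP-D3(BJ)/def2-SVP in the gas phase came out 3.3 kcal/mol too high.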